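Start with the groups on the reacting atoms of `CCC(=O)[C:5]1=[N:6][C@@H:4](C)[CH2:2]1>>CCC(=O)[C:5](/[N:6]=[CH:4]/C)=[CH2:2]`. The step drawn here, read from left to right, is a four-electron ring opening of a 1-azetine. The reactant is a four-membered ring of three carbons and one nitrogen. Walk round it and you meet C5, N6, C4 and C2, then C5 again; the ring's double bond joins C5 and N6, and the other three ring bonds are drawn single. What does C5 bear? Outside the ring it carries a propanoyl group: a ketone carbonyl sits directly on C5, and the carbonyl carbon carries an ethyl group. N6 bears nothing beyond its two ring bonds. What about C4, its other ring neighbour? It carries a methyl group and one hydrogen, and it is a stereocentre, with its configuration given in the drawn structure. C2 is a methylene carbon, with two hydrogens and no other substituent.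

Which bonds have to change? Begin with the single bond between the two carbons that carry hydrogen: C2-C4 breaks. It is the one bond of the ring that is lost outright. C2-C5 rises to a double bond. N6-C4 rises to a double bond. C5-N6 drops to a single bond. The propanoyl group and the methyl group are drawn unchanged on both sides.

The product is an open chain with no ring and no stereocentre. New in it are a terminal methylene on C5 and an imine at N6, whose carbon C4 bears the methyl group and one hydrogen, with the methyl group drawn on the opposite side of that double bond from C5.

Gas phase, electronic energies, barriers from the reactant at its lowest located minimum; the geometries come from B3LYP-D3(BJ)/def2-SVP. This step's barrier is 31.3 kcal/mol at B3LYP/def2-SVP and 31.0 kcal/mol at B3LYP-D3(BJ)/def2-SVP: it moves by -0.3 kcal/mol. For that change the class's median is -0.3 kcal/mol over 328 steps computed alike; eight of ten lie between -1.3 kcal/mol and +0.3 kcal/mol; this step lies inside that span. A small median move, -0.3 kcal/mol: on a next step of this class computed alike allow for 1.0 kcal/mol around the barrier at B3LYP/def2-SVP with the median added: so near the sum came to the barrier at B3LYP-D3(BJ)/def2-SVP in eight of ten or more of these steps. For this step too the sum came within the allowance: 31.0 kcal/mol, 0.0 kcal/mol from its barrier at B3LYP-D3(BJ)/def2-SVP.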